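Question: for the reaction `[H]/N=[CH:6]/C.C=C(C)[NH:4]N>>[H]/N=[C:6](/C)[N:4](N)C(=C)C.[H][H]`, what do the structures alone suggest about the barrier and the transition state, and what does the calculation give?

The two reactants are `[H]/N=[CH:6]/C` and `C=C(C)[NH:4]N`. The products are `[H]/N=[C:6](/C)[N:4](N)C(=C)C` and `[H][H]`. Four bonds change between the drawn structures. C6-H6 breaks and N4-H4 breaks. N4-C6 forms and H4-H6 forms. The four reacting atoms close a ring of four atoms at the transition state.

The forecaster thought at once of a four-centre loss of dihydrogen, which it expected to be strongly disfavoured. It reasoned that the two hydrogens would have to meet side-on while the heavy atoms close their own new bond. The forecaster argued that the developing bond between the hydrogens should get scant help from either partner. On the other side of the balance, the forecaster judged that the nitrogen N4 should be a fair nucleophile toward the imine carbon, since it was thought to be enriched by its amino and vinyl groups, mistakenly in the case of the vinyl group, which draws the lone pair away by conjugation. It reasoned that this polar assistance would take something off the barrier. The forecaster pictured the hydrogen on carbon as hydride-like and the one on nitrogen as proton-like, a polarity that it thought should suit the exchange, though the geometry would be awkward. The forecaster concluded that the barrier should be high but should stop short of extreme.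

On the look of the transition state, the forecaster assumed that the trade of the two old bonds for the two new ones would leave the energy balance close to even. From this it inferred that the transition state should be central. The bond between the two hydrogens was expected to be well developed there, though stretched against that of dihydrogen. The bond from nitrogen to hydrogen was expected to be substantially lengthened but not severed.

Bond orders (Wiberg, IAO basis) and IAO charges are ours, at B3LYP-D3(BJ)/def2-SVP on the geometries of the RGD1 data set. The saddle point and the energies are that set's own: electronic energies at B3LYP-D3/TZVP in the gas phase, each side as the set optimised it, each molecule on its own. The set assigned the saddle point to this reaction with a trained classifier, and it reports no path followed from it at a DFT level.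

Geometry comes before energy. Between the two hydrogens, the optimised saddle point has H4-H6 at 1.40 Å at the transition state. The forecast of 1.05 Å for H4-H6 is 0.35 Å shorter than the calculated value. The bond that N4 gives up comes next, and the structure shows N4-H4 at 1.09 Å. For this distance, the forecast of 1.35 Å for N4-H4 is 0.26 Å longer than the calculated value. The two bonds at carbon complete the ring, with N4-C6 at 1.60 Å and C6-H6 at 1.89 Å.

The bond orders describe the same picture in another measure. For the two bonds that form, the bond order of H4-H6 at the transition state, 0.20, is smaller than that of N4-C6, 0.77. For the two that break, the bond order of N4-H4 at the transition state, 0.65, is larger than that of C6-H6, 0.26. Set against reactant and product, each bond order becomes a share of the bond's whole change. At carbon, N4-C6 has made 70% of its change in bond order at the transition state, and C6-H6 has made 72% of its change in bond order. At the hydrogen H4, H4-H6 has made 20% of its change in bond order, and N4-H4 has made 29% of its change in bond order. Comparing the pairs at the saddle point, C6-H6 and N4-C6 are about equally far along at the transition state, while N4-C6 is further along than H4-H6 at the transition state. Likewise, C6-H6 is further along than N4-H4 at the transition state. Over all four bonds, on average the four forming and breaking bonds stand at 48% of their change in bond order at the transition state. On where the transition state stands between the two sides, the blind forecast that the transition state would be central holds: the transition state is central.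

The energies remain. The balance between the two sides is a reaction energy of 8.5 kcal/mol. At this level, the reaction is more uphill than the nearly even balance that the forecaster assumed. For the back reaction the calculation finds a reverse barrier of 64.0 kcal/mol above the separate products. In the forward direction the saddle point has a barrier above the separate reactants that comes to 72.4 kcal/mol. Regarding that height, the blind forecast of 62.0 kcal/mol for the barrier lies 10.4 kcal/mol under the calculated value.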